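`C#[C:4][C:5](C)=O.[H]/N=[CH:2]\N`

Two bonds have to be made and two broken among the named atoms C2, C4, C5 and H2 of `C#[C:4][C:5](C)=O.[H]/N=[CH:2]\N>>[H]/N=[C:2](\N)[C:5](C)=O.C#[CH:4]`. The steps of one class all share one pattern of changing bonds between the same elements; in this step a carbon-carbon bond forms, a carbon-hydrogen bond forms, a carbon-carbon bond breaks and a carbon-hydrogen bond breaks; the members are steps that start from two molecules, taken from a public data set and computed anew. For the class it counts which bonds change and which of them share an atom, nothing else in the molecules; no member has more than 10 non-hydrogen atoms.

One molecule, `C#[C:4][C:5](C)=O`, is a small ketone. Its carbonyl carbon C5 carries a double-bonded oxygen, a methyl group and the alkyne carbon C4, and C4 is joined by a triple bond to a terminal carbon that bears a hydrogen. The other molecule, `[H]/N=[CH:2]\N`, is formamidine. Its central carbon C2 carries a double-bonded imine nitrogen, a single-bonded amino nitrogen and the hydrogen H2. C5-C4, the single bond between the carbonyl carbon and the alkyne, breaks. C2-H2, the one carbon-hydrogen bond on the central carbon of formamidine, breaks as well. At the saddle point the reacting atoms C2, H2, C4 and C5 form a ring of four atoms. On the product side, `[H]/N=[C:2](\N)[C:5](C)=O` has an acetyl group on C2 through the new bond C5-C2, and `C#[CH:4]`, acetylene, has the former H2 on C4 through the new bond C4-H2.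

Barriers from the separated molecules, in electronic energy, in the gas phase, on geometries optimised at B3LYP-D3(BJ)/def2-SVP. +0.8 kcal/mol: by so much this step's barrier moves from M06-2X/def2-TZVP, 78.7 kcal/mol, to ωB97M-V/def2-TZVP, 79.5 kcal/mol. The 86 steps of its class computed alike show +1.5 kcal/mol in the median for that change, eight of ten between +0.8 kcal/mol and +1.9 kcal/mol: this step lies at the lower edge of that span. What carries over to a next step computed alike is the barrier at M06-2X/def2-TZVP plus the class's median, with an allowance of 0.7 kcal/mol, as an estimate of the barrier at ωB97M-V/def2-TZVP: in the class itself that held for eight of ten or more of the steps. Left as it stands, this step's 78.7 kcal/mol at M06-2X/def2-TZVP lies 0.8 kcal/mol from its barrier at ωB97M-V/def2-TZVP; once the median is added the distance is 0.7 kcal/mol (the sum: 80.2 kcal/mol): within the allowance. The 86 steps counted include this step.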